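All the forecaster could see was this drawing and the bonds marked as changing, with no number from the calculation and nothing on the transition state: `C1CCCCC(CC1)N([C:3]([O:9][C:4]([CH3:7])(C)C)=[O:1])/C(NS(=O)(=O)c1c(NC2CCCCC2)ccnc1)=C\[N+](=O)[O-]>>C[C:4](=[CH2:7])C.[C:3](N(C1CCCCCCC1)/C(=C\[N+]([O-])=O)NS(c1cnccc1NC1CCCCC1)(=O)=O)([OH:1])=[O:9]`. As drawn, the step is a loss of isobutene from a tert-butyl carbamate.

Reading the left side as a bench chemist would, C4 bears two methyl groups plus the C7 methyl that carries H7, and O9 ties C4 to the carbonyl carbon C3, which is double-bonded to O1. The nitrogen on C3 also bears a cyclooctyl ring and a vinyl carbon. That vinyl carbon carries a sulfonamide nitrogen, and its double-bond partner carries the nitro group. The sulfonyl group sits on a pyridine ring that also bears a cyclohexylamino group. One bond forms, O1-H7, and two break, C4-O9 and C7-H7. Between the two sides of the drawing, C3-O1 turns into a single bond, O9-C3 turns into a double bond and C4-C7 turns into a double bond.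

The forecaster expected one cyclic event in the gas phase, with O1 pulling H7 off C7 while a strong carbon-oxygen bond stretches a long way. It reasoned that the tertiary centre C4 should support positive charge, with C4-O9 cleavage running well in front and the proton moving across afterwards. The forecaster thought the nitroenamine unit and the sulfonyl-bearing substituent would make the carbamate a better leaving group but O1 a weaker proton acceptor. It expected these two effects to cancel largely, perhaps with a small net lowering of the barrier. The forecaster judged that soft modes loosening at the transition state would put the free energy slightly under the electronic barrier. The forecaster expected H7 to stay somewhat nearer C7 than O1 at the transition state, because it pictured that hydrogen as acidic and cation-like and O1 as strongly charged.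

The neural network potential OrbMol v2 gave both energies and geometries. The potential imitates ωB97M-V/def2-TZVPD. A small network taught on like steps at the potential's target DFT level adjusted the electronic energies and left the geometries unchanged. Barriers count from the starting minimum, in gas-phase free energy (298 K, 1 atm, Grimme's treatment of low modes).

The step needs an activation barrier of 34.7 kcal/mol. The blind guess of 36.0 kcal/mol for the barrier was 1.3 kcal/mol too high. The step as a whole comes with an energy change of 10.7 kcal/mol between the path's two minima, the products staying together as one complex. The barrier rests on a single starting conformer.

Now the geometry of the saddle point. GFN2-xTB supplied the bond orders, of Wiberg's kind. For the two bonds that break, the computation yields a C4-O9 bond order of 0.15 in the transition state and a C7-H7 bond order of 0.53. For the one bond that forms, it has an O1-H7 bond order of 0.28. Around C3 the computed structure has a C3-O1 bond order of 1.36 and an O9-C3 bond order of 1.46. The two alkene carbons show a C4-C7 bond order of 1.38.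

The lengths come next. The bond to the leaving oxygen has C4-O9 at 1.47 Å at the path's reactant end, and the saddle point has C4-O9 at 2.24 Å at the saddle. On the carbon that gives up H7, the reactant has C7-H7 at 1.09 Å at the path's reactant end, and the saddle point has C7-H7 at 1.26 Å at the saddle. The forecast of 1.29 Å for C7-H7 lay 0.03 Å too long. On the oxygen that receives H7, the product has O1-H7 of length 0.98 Å at the product end, and the saddle point has O1-H7 of length 1.40 Å in the transition structure. The guess of 1.33 Å for O1-H7 ended up 0.07 Å too short. The correction enters the electronic energy only, and the thermal terms are the potential's own.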